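I look at the drawing first: `CC(=O)/[CH:6]=[CH:7]/[CH:1]=[CH2:4].Fc1cccc([CH:3]=[O:2])c1>>CC(=O)[C@@H:6]1[CH:7]=[CH:1][CH2:4][C@H:3](c2cccc(F)c2)[O:2]1`. C6 carries the acetyl group and stands at one end of the diene. C4 is the bare methylene end. C3 is the aldehyde carbon, and it carries the fluorophenyl ring. O2 is its carbonyl oxygen.

As drawn, from left to right, this step is a hetero-Diels-Alder reaction of a diene with a heterodienophile.

I commit to the bonds. C4-C3 forms. C6-O2 forms. C3-O2 drops to a single bond. C4-C1 drops to a single bond, and C7-C6 does too. C1-C7 rises to a double bond. The new ring in the product holds six atoms: O2, C3, C4, C1, C7 and C6. The transition state is endo, with the reacting atoms in a ring of six.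

How high is the pass? The forecaster reasoned that the acetyl group on C6 would draw electron density out of the diene. The forecaster thought that the fluorine-bearing ring would leave the aldehyde carbonyl electron poor too. It reasoned that neither partner would be a strong donor, so the frontier-orbital gap should be large. It expected a barrier above that of a normal all-carbon cycloaddition. It expected some added cost from acetyl conjugation partly lost at the transition state.

The overall energy comes next. The forecaster judged that trading two pi bonds for one new carbon-carbon and one new carbon-oxygen sigma bond would be downhill. It expected less energy release than in an all-carbon cycloaddition, since the carbonyl pi bond should be strong and the acetyl conjugation would be sacrificed.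

Now I need a height. Unless something else is named, an energy here is an electronic energy at ωB97M-V/def2-TZVP on geometries from B3LYP-D3(BJ)/def2-SVP in the gas phase and a barrier is counted from the separated molecules. The calculation gives the saddle point a 24.8 kcal/mol barrier at ωB97M-V/def2-TZVP//B3LYP-D3(BJ)/def2-SVP in the gas phase, in electronic energy, above the separated molecules. The blind forecast of 33.0 kcal/mol for the barrier in electronic energy above the separated molecules at ωB97M-V/def2-TZVP//B3LYP-D3(BJ)/def2-SVP in the gas phase lies 8.2 kcal/mol over the calculated value.

That is the bare electronic figure, so I go up the ladder of energies. Zero-point motion brings a 26.5 kcal/mol barrier at ωB97M-V/def2-TZVP//B3LYP-D3(BJ)/def2-SVP in the gas phase, in electronic energy with zero-point energy, above the separated molecules. The next rung holds a 25.6 kcal/mol barrier at ωB97M-V/def2-TZVP//B3LYP-D3(BJ)/def2-SVP in the gas phase, in enthalpy, above the separated molecules.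

The free energy of activation is the free-energy difference between the saddle point and the starting point, the quantity that fixes the rate constant of the step. Here I find a 40.3 kcal/mol barrier at ωB97M-V/def2-TZVP//B3LYP-D3(BJ)/def2-SVP in the gas phase, in free energy (harmonic, 1 atm), above the separated molecules. Changing the treatment of the low modes brings a 41.3 kcal/mol barrier at ωB97M-V/def2-TZVP//B3LYP-D3(BJ)/def2-SVP in the gas phase, in free energy (low modes after Grimme, 1 atm), above the separated molecules. The standard state is the last switch, and it brings a 38.4 kcal/mol barrier at ωB97M-V/def2-TZVP//B3LYP-D3(BJ)/def2-SVP in the gas phase, in free energy (harmonic, 1 M), above the separated molecules. With the other treatment of the low modes I get a 39.4 kcal/mol barrier at ωB97M-V/def2-TZVP//B3LYP-D3(BJ)/def2-SVP in the gas phase, in free energy (low modes after Grimme, 1 M), above the separated molecules.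

Where does the count begin? So far I have started from the separated molecules. The complex of the two partners is a second zero. Counted from the complex of the two partners the barrier in electronic energy at B3LYP-D3(BJ)/def2-SVP in the gas phase is 5.8 kcal/mol higher than counted from the separated molecules. The depth of the complex is no sharp number here: in a double-zeta basis close partners borrow each other's basis functions, and that lowers both the complex and the transition state by a few kcal/mol against the separated molecules.

I return to the level I began with. From the complex I now read a 28.8 kcal/mol barrier at ωB97M-V/def2-TZVP//B3LYP-D3(BJ)/def2-SVP in the gas phase, in electronic energy, above the complex of the two partners. The same zero carries a 33.6 kcal/mol barrier at ωB97M-V/def2-TZVP//B3LYP-D3(BJ)/def2-SVP in the gas phase, in free energy (harmonic, 1 atm), above the complex of the two partners.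

Where does the step lead? The geometry level has a -12.1 kcal/mol reaction energy at B3LYP-D3(BJ)/def2-SVP in the gas phase, in electronic energy, between the minima at the two ends of the path. The path has a -16.6 kcal/mol reaction energy at ωB97M-V/def2-TZVP//B3LYP-D3(BJ)/def2-SVP in the gas phase, in electronic energy, between the minima at the two ends of the path. The two sides have a -23.4 kcal/mol reaction energy at ωB97M-V/def2-TZVP//B3LYP-D3(BJ)/def2-SVP in the gas phase, in electronic energy, between the separate, relaxed molecules of the two sides. The blind forecast of -19.0 kcal/mol for the reaction energy in electronic energy between the separate, relaxed molecules of the two sides at ωB97M-V/def2-TZVP//B3LYP-D3(BJ)/def2-SVP in the gas phase lies 4.4 kcal/mol over the calculated value.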